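`CCC[C:6]1=[C:7](Cl)[CH2:1][S:9](=O)(=O)[CH2:4]1`

Two bonds have to break here, C1-S9 and C4-S9, and you can see them in the drawn step: `CCC[C:6]1=[C:7](Cl)[CH2:1][S:9](=O)(=O)[CH2:4]1>>CCC[C:6]([C:7](Cl)=[CH2:1])=[CH2:4].O=[S:9]=O`. C1-C7 rises to a double bond. C6-C4 rises to a double bond too. C7-C6 drops to a single bond. The step drawn here, read from left to right, is a cheletropic loss of sulfur dioxide from a 3-sulfolene to a diene.

Now read the ring with me. It has five atoms, C6, C7, C1, S9 and C4. Chlorine sits on C7 and a propyl chain on C6, and those two carbons carry the ring's double bond. C1 and C4 are the two ring carbons bound to S9. Sulfur S9 holds two oxygens and leaves with them as `O=S=O`, and the diene `C=C(Cl)C(=C)CCC` remains.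

So you have two questions. How high is the saddle point of this step, and how far apart in energy do the two sides lie? And a third one: what do you get when you put those questions to other levels?

The saddle point and the minima on both sides were optimised at B3LYP-D3(BJ)/def2-SVP. Every other level you meet today is a single point on those geometries. Before you see an energy, fix the convention: the level is B3LYP-D3(BJ)/def2-SVP in the gas phase and the energies are given in electronic energy, unless something else is named; a barrier is counted from the reactant at its lowest located minimum.

What does the geometry's own level say? The calculation gives a barrier of 23.0 kcal/mol in electronic energy above the reactant at its lowest located minimum at B3LYP-D3(BJ)/def2-SVP in the gas phase. Between the two sides you have a reaction energy of 11.1 kcal/mol in electronic energy between the separate, relaxed molecules of the two sides at B3LYP-D3(BJ)/def2-SVP in the gas phase.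

Now turn to the first single point. What becomes of the barrier? The saddle point comes out with a barrier of 24.1 kcal/mol in electronic energy above the reactant at its lowest located minimum at B3LYP/6-31G(d)//B3LYP-D3(BJ)/def2-SVP in the gas phase. For the two sides you get a reaction energy of 6.5 kcal/mol in electronic energy between the separate, relaxed molecules of the two sides at B3LYP/6-31G(d)//B3LYP-D3(BJ)/def2-SVP in the gas phase. Set against B3LYP-D3(BJ)/def2-SVP, B3LYP/6-31G(d)//B3LYP-D3(BJ)/def2-SVP raises the barrier, counted from the reactant at its lowest located minimum, by 1.1 kcal/mol, both in electronic energy in the gas phase.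

Two levels come next that share a basis set. Take the first of them and ask the same questions. Here the calculation arrives at a barrier of 30.4 kcal/mol in electronic energy above the reactant at its lowest located minimum at M06-2X/6-311+G(d,p)//B3LYP-D3(BJ)/def2-SVP in the gas phase. The two sides stand at a reaction energy of 15.1 kcal/mol in electronic energy between the separate, relaxed molecules of the two sides at M06-2X/6-311+G(d,p)//B3LYP-D3(BJ)/def2-SVP in the gas phase. Set against B3LYP-D3(BJ)/def2-SVP, M06-2X/6-311+G(d,p)//B3LYP-D3(BJ)/def2-SVP raises the barrier, counted from the reactant at its lowest located minimum, by 7.4 kcal/mol, both in electronic energy in the gas phase.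

And the second of that pair, what does it give you? You now find a barrier of 32.0 kcal/mol in electronic energy above the reactant at its lowest located minimum at ωB97X-D/6-311+G(d,p)//B3LYP-D3(BJ)/def2-SVP in the gas phase. Across the step comes a reaction energy of 14.5 kcal/mol in electronic energy between the separate, relaxed molecules of the two sides at ωB97X-D/6-311+G(d,p)//B3LYP-D3(BJ)/def2-SVP in the gas phase. Set against B3LYP-D3(BJ)/def2-SVP, ωB97X-D/6-311+G(d,p)//B3LYP-D3(BJ)/def2-SVP raises the barrier, counted from the reactant at its lowest located minimum, by 9.0 kcal/mol, both in electronic energy in the gas phase.

The last pair also share a basis set. Start with the first of these. For the saddle point you have a barrier of 34.9 kcal/mol in electronic energy above the reactant at its lowest located minimum at PBE0-D3(BJ)/def2-TZVP//B3LYP-D3(BJ)/def2-SVP in the gas phase. The two sides are separated by a reaction energy of 27.5 kcal/mol in electronic energy between the separate, relaxed molecules of the two sides at PBE0-D3(BJ)/def2-TZVP//B3LYP-D3(BJ)/def2-SVP in the gas phase. Set against B3LYP-D3(BJ)/def2-SVP, PBE0-D3(BJ)/def2-TZVP//B3LYP-D3(BJ)/def2-SVP raises the barrier, counted from the reactant at its lowest located minimum, by 11.9 kcal/mol, both in electronic energy in the gas phase.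

One level remains. How high is the saddle point now? Computed on those geometries, the step has a barrier of 36.0 kcal/mol in electronic energy above the reactant at its lowest located minimum at ωB97M-V/def2-TZVP//B3LYP-D3(BJ)/def2-SVP in the gas phase. Its two sides show a reaction energy of 19.3 kcal/mol in electronic energy between the separate, relaxed molecules of the two sides at ωB97M-V/def2-TZVP//B3LYP-D3(BJ)/def2-SVP in the gas phase. Set against B3LYP-D3(BJ)/def2-SVP, ωB97M-V/def2-TZVP//B3LYP-D3(BJ)/def2-SVP raises the barrier, counted from the reactant at its lowest located minimum, by 13.0 kcal/mol, both in electronic energy in the gas phase.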